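`c1c(c(ccc1)[CH2:6][N:8]1[CH2:9][CH2:1][C:3]([CH2:5]NC(=O)c2cc(Cl)cc(c2)Cl)([C:4]#N)[CH2:2][CH2:7]1)C(F)(F)F`

A: Start with what hangs on the ring. C3 holds a nitrile through C4 and, through C5, a methylene whose amide nitrogen leads to a carbonyl on a dichlorophenyl ring. N8 holds C6, a benzylic methylene on a phenyl ring that has a trifluoromethyl group beside the point of attachment.

B: Draw it for me.

A: Here it is: `c1c(c(ccc1)[CH2:6][N:8]1[CH2:9][CH2:1][C:3]([CH2:5]NC(=O)c2cc(Cl)cc(c2)Cl)([C:4]#N)[CH2:2][CH2:7]1)C(F)(F)F`

B: And the ring that carries all this?

A: It is the saturated ring C1-C9-N8-C7-C2-C3, with the tertiary amine N8 across from the quaternary carbon C3. The atoms C1, C2, C7 and C9 are methylenes and carry hydrogens alone. Neither aromatic ring belongs to it, and the amide stays outside it as well.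

B: Then what moves?

A: No bond forms or breaks: this is a piperidine ring leaving its chair.

B: Where do the geometries come from?

A: The source of both energies and geometries is OrbMol v2 (a neural network potential).

B: The drawing leaves the faces open. Which way do C4, C5 and C6 point at the start?

A: C6 on N8 is axial, C4 on C3 is axial and C5 on C3 is equatorial in the starting chair.

B: Is this the better of the chairs, with C6 pointing that way?

A: The path starts from this chair, which need not be the lower one.

B: Where does the ring travel from there, and does it reach the other chair?

A: From the chair the ring moves to a twist-boat. The opposite chair lies beyond this step and was not calculated.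

B: Does the ring pucker deeper on the way up, or only after the top?

A: The ring's puckering amplitude goes from 0.54 Å in the chair to 0.55 Å at the top of the barrier and to 0.78 Å in the twist-boat.

B: And N8, with C6, C7 and C9 around it: does it flatten during the passage?

A: The sum of the three bond angles at N8 goes from about 335° in the chair to 339° at the top of the barrier and to about 335° in the twist-boat.

B: What is the energy scale, and how much does the passage cost?

A: Barriers count from the starting minimum, as gas-phase electronic energy. From the chair the ring makes a climb of 11.8 kcal/mol to the saddle point. The path was followed from one starting conformer.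

B: And where does the twist-boat land?

A: The second minimum sits 4.1 kcal/mol above the first. From there the ring faces a return barrier of 7.7 kcal/mol.

B: How faithful is the energy surface to its reference?

A: The potential approximates ωB97M-V/def2-TZVPD.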